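Notes to self, reading the drawing first: `CCC[CH2:7][OH:4].Fc1cc(F)cc([N:5]=[CH2:9])c1>>CCC[CH:7]=[O:4].Fc1cc(F)cc([NH:5][CH3:9])c1`. C7 carries O4, a propyl chain and H7, and O4 carries H4. In the other partner, N5 is double-bonded to the methylene carbon C9 and sits on an aryl ring with two fluorines, each meta to N5.

As drawn, from left to right, this step is an uncatalysed transfer of two hydrogens from an alcohol to an imine.

Bookkeeping from the drawing: H7 goes from C7 to C9, and H4 goes from O4 to N5. So H7-C9 and H4-N5 form, while H7-C7 and O4-H4 break. C7-O4 rises to a double bond and C9-N5 drops to a single bond.

From the structures alone, H4 should move as a proton and H7 as a hydride. The forecaster reasoned that H4 would begin moving toward N5 first. It thought this motion would polarise O4 and raise the hydride-donating power at C7. It also thought that C9 would become more electrophilic. The shift of H7 from C7 to C9 should then follow as the energy-determining motion. The forecaster concluded that the path would pass one saddle yet show two distinguishable stages. The forecaster judged that the transition state would be central because neither partner would be biased toward reactant or product geometry. The forecaster reasoned that the barrier should stand above those of ionic proton transfers because no metal or acid would organise the transfer.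

Conventions before any numbers: unless the sentence names something else, read every energy as electronic energy at B3LYP-D3(BJ)/def2-SVP in the gas phase and every barrier as measured from the complex of the two partners. Also, charges are IAO charges and bond orders are Wiberg bond orders in the IAO basis.

Watch H4 and H7 here: 8% into the stretch of the path in which the bonds change, the electronic energy at B3LYP-D3(BJ)/def2-SVP in the gas phase stands at 11.3 kcal/mol above the complex of the two partners; H7-C9 is 1.85 Å long (bond order 0.07), H4-N5 is 1.66 Å long (0.14), H7-C7 is 1.11 Å long (0.87), O4-H4 is 0.99 Å long (0.74).

Where does the transition state lie? 53% of the stretch of the path in which the bonds change lies before the transition state. The blind forecast that the transition state would be central holds: the four forming and breaking bonds have made 47% of their change in bond order at the transition state, on average: by that measure (under 40% early, over 60% late) it is central; where it lies on the way, in per cent of the stretch, is another measure.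

How high is that saddle? The calculation gives a 32.2 kcal/mol barrier in electronic energy above the complex of the two partners at ωB97M-V/def2-TZVP//B3LYP-D3(BJ)/def2-SVP in the gas phase. Beside it stands a 25.8 kcal/mol barrier in electronic energy above the complex of the two partners at B3LYP-D3(BJ)/def2-SVP in the gas phase. The blind forecast of 38.0 kcal/mol for the barrier in electronic energy above the complex of the two partners at B3LYP-D3(BJ)/def2-SVP in the gas phase came out 12.2 kcal/mol too high.

Do the bonds change together or one after the other? The blind forecast that the path would run in two stages does not hold: along the path the bonds change in one stage. For the two bonds in question, H4-N5 reaches half of its change at 51% of the stretch of the path in which the bonds change, and H7-C7 reaches half of its change at 58% of that stretch. On the sequence of this pair, the blind forecast that H4-N5 would change before H7-C7 along the path has the numbers leaning in its favour: they put H4-N5 ahead, though not by enough on every measure for a firm call. Around H7, H7-C7 and H7-C9 are about equally far along at the transition state. Around H4, at the transition state, O4-H4 and H4-N5 are about equally far along.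

Next stop for H7 and H4: 73% into the stretch of the path in which the bonds change, the electronic energy at B3LYP-D3(BJ)/def2-SVP in the gas phase stands at 13.3 kcal/mol above the complex of the two partners; H7-C9 is 1.19 Å long (bond order 0.75), H4-N5 is 1.05 Å long (0.74), H7-C7 is 1.59 Å long (0.19), O4-H4 is 1.49 Å long (0.15).

From the point at 73% of that stretch the energy has 28.8 kcal/mol yet to fall to the minimum at the product end of the path. For the whole step, the calculation finds a reaction energy that comes to -15.5 kcal/mol in electronic energy between the minima at the two ends of the path at B3LYP-D3(BJ)/def2-SVP in the gas phase.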